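Which bonds have to be made and broken in `CC(N)(C[CH:4](C)C)[CH:8]=[O:5]>>CC1(N)C[C:4](C)(C)[CH:8]1[OH:5]`, what sits at the reacting atoms, and what barrier does this step have? C4-C8 and O5-H4 have to be made, C4-H4 has to be broken, and C8-O5 drops to a single bond. What is called its class here: steps of two public data sets, computed anew, whose bonds form, break and change in order between the same elements and in the same pattern as this one's.

The reactant is a neutral open-chain amino aldehyde, and no atom in it carries a formal charge. C8 is the aldehyde carbon: it bears one hydrogen, is double-bonded to O5, and has as its third neighbour a fully substituted carbon. That carbon carries a methyl group and a primary amino group, and a methylene group links it to C4. C4 is a tertiary carbon with two methyl groups, that methylene group and H4 on it. Along the chain, then, C4 and C8 stand apart by two carbon atoms, the amino-bearing carbon and the methylene carbon. The amino group, the methylene group and the three methyl groups have no bond on the list of changes.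

One molecule goes in and one comes out, with the same atoms in both, and H4 passes from a carbon to an oxygen. At the saddle point C4, H4, O5 and C8 make up a ring of four atoms.

The product is a cyclobutanol, with a new ring of four carbons closed by C4-C8. In it C4 bears its two methyl groups and no hydrogen, and C8 keeps its hydrogen and now bears the hydroxyl group O5-H4.

Both barriers are electronic energies in the gas phase, counted from the minimum at the reactant end of the path, on geometries from B3LYP-D3(BJ)/def2-SVP. -1.2 kcal/mol: by so much this step's barrier moves from B3LYP/def2-SVP, 83.9 kcal/mol, to B3LYP-D3(BJ)/def2-SVP, 82.7 kcal/mol. In its class, 95 steps computed alike, the same change comes to -0.5 kcal/mol in the median and to between -1.4 kcal/mol and 0.0 kcal/mol in eight of ten: this step lies inside that span. Between B3LYP/def2-SVP and B3LYP-D3(BJ)/def2-SVP the class's median move is small, -0.5 kcal/mol: on a next step of this class computed alike it is the allowance that counts: 0.9 kcal/mol around the barrier at B3LYP/def2-SVP with the median added, as in eight of ten or more of these steps. For this step too the sum came within the allowance: 83.4 kcal/mol, 0.7 kcal/mol from its barrier at B3LYP-D3(BJ)/def2-SVP; without the median added the miss is 1.2 kcal/mol; this step is itself among the 95 steps counted.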